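Look first at what the forecaster had: the structures, the bonds that change, the level and the medium, and no number from the calculation. The reaction as drawn is `Cl[C:2]1=[CH:4][CH:6]=[CH:3]C1.O=C1C=CC(=O)[CH:9]=[C:7]1Br>>O=C1C=CC(=O)[C@H:9]2[C@:2]3(Cl)C[C@@H:3]([CH:6]=[CH:4]3)[C@@:7]12Br`. As drawn, from left to right, this step is a Diels-Alder reaction. Partner A is `Cl[C:2]1=[CH:4][CH:6]=[CH:3]C1`, which bears C2, C3, C4 and C6, and partner B is `O=C1C=CC(=O)[C:7](Br)=[CH:9]1`, which bears C7 and C9.

Read the labels with me. Partner A is a five-membered ring with the chlorine on C2, and partner B has the bromine on C7 and a hydrogen on C9. Both C7 and C9 stand next to a carbonyl carbon. Two bonds form, C2-C9 and C3-C7. C9-C7 drops to a single bond, C2-C4 and C6-C3 drop to single bonds, and C4-C6 rises to a double bond.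

What could you reason from that alone? The forecaster reasoned that the two carbonyl groups and the bromine would make partner B strongly electron-poor. It expected the ring of partner A to help too, since that ring should already hold the diene in its reactive shape. The chlorine on C2 should matter only mildly. From these points the forecaster guessed a value for the free-energy barrier.

What about the two new bonds? The forecaster expected the bromine on C7 to hold C3-C7 back. It expected C2-C9 to be the more advanced bond and somewhat short, with C3-C7 noticeably longer.

Where on the path would the transition state stand? The forecaster reasoned that the step would release energy and that the bonds would be only partly formed there. It concluded that the transition state would be central.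

Now the calculation. The setting, unless another is named: free energy (harmonic, 1 M), ωB97X-D/def2-SVP//B3LYP-D3(BJ)/def2-SVP, the gas phase, with a barrier measured from the separated molecules. How do the orbitals of the two partners line up? The gap from the HOMO of partner A to the LUMO of partner B at B3LYP-D3(BJ)/def2-SVP, 2.1 eV, is smaller than the gap from the HOMO of partner B to the LUMO of partner A at B3LYP-D3(BJ)/def2-SVP, 6.8 eV. What does it cost to bring them into the shape of the saddle point? The 22.8 kcal/mol of electronic energy to distort partner A, the 14.4 kcal/mol of electronic energy to distort partner B and the electronic interaction energy of -31.9 kcal/mol between them add up to the barrier of 5.3 kcal/mol in electronic energy above the separated molecules at B3LYP-D3(BJ)/def2-SVP in the gas phase.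

And the climb in free energy? The calculation gives a 23.4 kcal/mol barrier at ωB97X-D/def2-SVP//B3LYP-D3(BJ)/def2-SVP in the gas phase, in free energy (harmonic, 1 M), above the separated molecules. The blind forecast of 21.0 kcal/mol for the barrier in free energy (harmonic, 1 M) above the separated molecules at ωB97X-D/def2-SVP//B3LYP-D3(BJ)/def2-SVP in the gas phase came out 2.4 kcal/mol too low. For the step from end to end, you get a reaction energy of -14.5 kcal/mol at ωB97X-D/def2-SVP//B3LYP-D3(BJ)/def2-SVP in the gas phase, in free energy (harmonic, 1 M), between the separate, relaxed molecules of the two sides.

Turn now to the geometry of the saddle point. The optimised structure has a C2-C9 distance of 2.16 Å at the transition state. The forecast of 2.18 Å for C2-C9 came out 0.02 Å too long, which counts as a hit. For the other new bond, the same structure has a C3-C7 distance of 2.15 Å. The forecast of 2.48 Å for C3-C7 came out 0.33 Å too long.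

How far have the bonds come at that point? The charges are IAO charges and the bond orders are of Wiberg's kind, in the IAO basis, at B3LYP-D3(BJ)/def2-SVP. The forming bonds show a C2-C9 bond order of 0.40 at the transition state and a C3-C7 bond order of 0.41. In the ring of partner A you find a C4-C6 bond order of 1.50, a C2-C4 bond order of 1.30 and a C6-C3 bond order of 1.34. On average the two forming bonds stand at 43% of their change in bond order. The path has a single stage. The blind forecast that the transition state would be central holds: the transition state is central.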